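Let us put on the board what the forecaster could see, and what not. It had the two drawn structures, the bonds that change, the method and the medium. It had no number from the calculation.

The reactant is `[H]/N=C(\[C:9](N)=[C:4](O)O)[NH2:6]`. C4 carries two hydroxyl groups and is drawn with a double bond to C9. C9 carries an amino group and is joined to the amidine carbon, and that carbon carries the amino nitrogen N6. In the product `[H]/N=C1\[C-:9](N)[C:4](O)(O)[NH2+:6]1` the new bond C4-N6 forms, so a four-membered ring closes. As drawn, C9 bears a formal negative charge and N6 a formal positive one.

From these drawings the forecaster reasoned that C4 is a poor target for a nucleophile, since its hydroxyl groups were thought to push electron density into the double bond. It reasoned that the negative charge arriving on C9 would find only weak support from its neighbours. The lone pair on N6 was thought to be partly tied up with the amidine unit. The forecaster argued that closing so small a ring should cost extra, and that separated charges would have nothing around them to help. It concluded that the product should lie high above the reactant, and that the barrier should be high as well. The forecaster inferred that the saddle point would look like the product, with the new bond already fairly short.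

Now we turn to the calculation, geometry to begin with. The reacting atoms form a ring of four atoms at the saddle point, which carries a single imaginary frequency of 269i cm-1. The optimised structure there has a C4-N6 distance of 1.94 Å at the transition state, against a C4-N6 distance of 1.60 Å at the product end of the path. On that length, the blind forecast of 1.80 Å for C4-N6 at the transition state is 0.14 Å shorter than the calculated value and counts as a hit.

Next we ask what the climb costs. A word on conventions: unless something else is named, an energy here is an electronic energy at ωB97M-V/def2-TZVP on geometries from B3LYP-D3(BJ)/def2-SVP in the gas phase, and a barrier is counted from the minimum at the reactant end of the path. The ring closure comes with a 44.6 kcal/mol reaction energy in electronic energy between the minima at the two ends of the path at ωB97M-V/def2-TZVP//B3LYP-D3(BJ)/def2-SVP in the gas phase. To reach the saddle point the molecule faces a barrier in electronic energy above the minimum at the reactant end of the path at ωB97M-V/def2-TZVP//B3LYP-D3(BJ)/def2-SVP in the gas phase that comes to 49.4 kcal/mol. The blind forecast of 40.0 kcal/mol for the barrier in electronic energy above the minimum at the reactant end of the path at ωB97M-V/def2-TZVP//B3LYP-D3(BJ)/def2-SVP in the gas phase lies 9.4 kcal/mol under the calculated value.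

What remains is how far along the saddle point sits. For that we need bond orders and charges: by bond order is meant the Wiberg bond order in the IAO basis, by charge the IAO charge, at B3LYP-D3(BJ)/def2-SVP. We find a bond order of 0.45 for C4-N6 at the transition state and a bond order of 1.04 for C4-C9. The charges are 0.43 e on C4 at the reactant end of the path and -0.51 e on N6. At the saddle point they are 0.52 e on C4 at the transition state and -0.41 e on N6. In the computed path, the path runs in one stage, and C4-N6 has made 58% of its change in bond order at the transition state. As to position, the blind forecast that the transition state would be late does not hold: this is a central transition state.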